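Which bonds have to be made and broken in `C[CH:4](C)[C:2](=O)[CH:5]=[C:9]=N>>[H]/N=[C:9](\[CH:5]=[C:2]=O)[CH:4](C)C`? One forms, C4-C9, and one breaks, C4-C2. What is called its class here: steps of two public data sets, computed anew, whose bonds form, break and change in order between the same elements and in the same pattern as this one's.

What is the reactant? It is a ketone and a ketenimine in one molecule. C2 is the carbonyl carbon: it carries the oxygen by a double bond and has two carbon neighbours, C4 and C5. C4 is the carbon of an isopropyl group, bearing two methyl groups and one hydrogen. C5 bears one hydrogen and is joined by a double bond to C9. C9 in turn has a double bond to a nitrogen, and that nitrogen carries one hydrogen.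

Which group changes its place? The isopropyl group is bound to C2 in the reactant and to C9 in the product. Its methyl groups and its hydrogen stay as drawn on C4. No hydrogen changes its atom anywhere in the step.

What happens along the chain between those two carbons? C2-C5 rises to a double bond. C5-C9 drops to a single bond. The double bond to oxygen and the double bond to nitrogen stand in both structures as drawn.

What shape do the reacting atoms take on the way? At the saddle point they form a ring of four atoms: C2, C4, C5 and C9.

What is new in the product? It is a ketene that carries an imine: C2 now has double bonds to the oxygen and to C5, and C9 now bears the isopropyl group.

Both barriers are electronic energies in the gas phase, counted from the minimum at the reactant end of the path, on geometries from B3LYP-D3(BJ)/def2-SVP. From M06-2X/def2-TZVP to ωB97M-V/def2-TZVP this step's barrier goes from 67.3 kcal/mol to 66.7 kcal/mol: by -0.6 kcal/mol. Among the 808 steps of its class computed alike the median move is +0.4 kcal/mol; between -1.1 kcal/mol and +2.2 kcal/mol lie eight of ten: this step lies inside that span. Between M06-2X/def2-TZVP and ωB97M-V/def2-TZVP the class's median move is small, +0.4 kcal/mol: on a next step of this class computed alike it is the allowance that counts: 1.8 kcal/mol around the barrier at M06-2X/def2-TZVP with the median added, as in eight of ten or more of these steps. On this step itself 67.3 kcal/mol with the median added gives 67.7 kcal/mol, 1.0 kcal/mol from the 66.7 kcal/mol at ωB97M-V/def2-TZVP: within that allowance; taken as it is, the barrier at M06-2X/def2-TZVP misses that at ωB97M-V/def2-TZVP by 0.6 kcal/mol; this step is one of the 808 steps counted.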